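`CO[C:5]([O:9][C@@H:2](c1ccncc1)[CH:3]=[CH2:7])=[CH2:4]`

Start with the ring of the reacting atoms at the saddle point: six atoms, C4, C5, O9, C2, C3 and C7, lying as a boat, in the step drawn as `CO[C:5]([O:9][C@@H:2](c1ccncc1)[CH:3]=[CH2:7])=[CH2:4]>>CO[C:5](=[O:9])[CH2:4][CH2:7]/[CH:3]=[CH:2]/c1ccncc1`. In the reactant, O9 links two carbons. C5 carries the methoxy group and a double bond to the methylene end C4, and C2 carries the pyridine ring and a vinyl group made of C3 and C7. Reading across the arrow, C4-C7 forms and O9-C2 breaks. C5-O9 rises to a double bond and C2-C3 rises to a double bond, while C4-C5 drops to a single bond and C3-C7 drops to a single bond. C5 ends up as the carbon of an ester group.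

The step drawn here, read from left to right, is a Claisen-type [3,3]-sigmatropic rearrangement of an allyl vinyl or allyl aryl ether, sulfide or amine.

Anyone planning to use this step has plain questions. How high is the barrier? How much energy does the step give back? How far do those numbers differ from level to level?

The saddle point and the minima on both sides were optimised at B3LYP-D3(BJ)/def2-SVP in gas phase, and every other level below is a single point on those geometries. Unless something else is named, an energy here is an electronic energy at B3LYP-D3(BJ)/def2-SVP in the gas phase and a barrier is counted from the reactant at its lowest located minimum. The geometry's own level gives a barrier that comes to 19.1 kcal/mol above the reactant at its lowest located minimum, in electronic energy at B3LYP-D3(BJ)/def2-SVP in the gas phase. For the step as a whole it has a reaction energy that comes to -39.5 kcal/mol between the reactant and the product, each at its lowest located minimum, in electronic energy at B3LYP-D3(BJ)/def2-SVP in the gas phase.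

First comes a change of basis set alone. That single point has a barrier that comes to 17.3 kcal/mol above the reactant at its lowest located minimum, in electronic energy at B3LYP-D3(BJ)/6-31G(d)//B3LYP-D3(BJ)/def2-SVP in the gas phase. For the whole step it has a reaction energy that comes to -41.0 kcal/mol between the reactant and the product, each at its lowest located minimum, in electronic energy at B3LYP-D3(BJ)/6-31G(d)//B3LYP-D3(BJ)/def2-SVP in the gas phase. As for the shift, from B3LYP-D3(BJ)/def2-SVP to B3LYP-D3(BJ)/6-31G(d)//B3LYP-D3(BJ)/def2-SVP the barrier, counted from the reactant at its lowest located minimum, falls by 1.8 kcal/mol; both barriers are in electronic energy in the gas phase.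

Now a second functional, taken with two basis sets. The first of these pairs brings a barrier that comes to 26.1 kcal/mol above the reactant at its lowest located minimum, in electronic energy at M06-2X/6-31G(d)//B3LYP-D3(BJ)/def2-SVP in the gas phase. The step as a whole carries a reaction energy that comes to -38.9 kcal/mol between the reactant and the product, each at its lowest located minimum, in electronic energy at M06-2X/6-31G(d)//B3LYP-D3(BJ)/def2-SVP in the gas phase. Put as a shift, from B3LYP-D3(BJ)/def2-SVP to M06-2X/6-31G(d)//B3LYP-D3(BJ)/def2-SVP the barrier, counted from the reactant at its lowest located minimum, rises by 7.0 kcal/mol; both barriers are in electronic energy in the gas phase. The second pair brings a barrier that comes to 26.1 kcal/mol above the reactant at its lowest located minimum, in electronic energy at M06-2X/def2-TZVP//B3LYP-D3(BJ)/def2-SVP in the gas phase. Its figure for the whole step is a reaction energy that comes to -37.2 kcal/mol between the reactant and the product, each at its lowest located minimum, in electronic energy at M06-2X/def2-TZVP//B3LYP-D3(BJ)/def2-SVP in the gas phase. Here the shift is this: from B3LYP-D3(BJ)/def2-SVP to M06-2X/def2-TZVP//B3LYP-D3(BJ)/def2-SVP the barrier, counted from the reactant at its lowest located minimum, rises by 7.0 kcal/mol; both barriers are in electronic energy in the gas phase.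

Two further levels remain, each with a functional of its own. One of them brings a barrier that comes to 20.9 kcal/mol above the reactant at its lowest located minimum, in electronic energy at PBE0-D3(BJ)/def2-TZVP//B3LYP-D3(BJ)/def2-SVP in the gas phase. Its figure for the whole step is a reaction energy that comes to -41.1 kcal/mol between the reactant and the product, each at its lowest located minimum, in electronic energy at PBE0-D3(BJ)/def2-TZVP//B3LYP-D3(BJ)/def2-SVP in the gas phase. For the shift, from B3LYP-D3(BJ)/def2-SVP to PBE0-D3(BJ)/def2-TZVP//B3LYP-D3(BJ)/def2-SVP the barrier, counted from the reactant at its lowest located minimum, rises by 1.8 kcal/mol; both barriers are in electronic energy in the gas phase. The other brings a barrier that comes to 23.6 kcal/mol above the reactant at its lowest located minimum, in electronic energy at ωB97X-D/6-311+G(d,p)//B3LYP-D3(BJ)/def2-SVP in the gas phase. The whole step there carries a reaction energy that comes to -41.4 kcal/mol between the reactant and the product, each at its lowest located minimum, in electronic energy at ωB97X-D/6-311+G(d,p)//B3LYP-D3(BJ)/def2-SVP in the gas phase. And for the shift at this last single point, from B3LYP-D3(BJ)/def2-SVP to ωB97X-D/6-311+G(d,p)//B3LYP-D3(BJ)/def2-SVP the barrier, counted from the reactant at its lowest located minimum, rises by 4.5 kcal/mol; both barriers are in electronic energy in the gas phase.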